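`CC(C)[C:1]#[N+:2][O-:3].C[C:7]#[C:8]CO`

Five atoms, C1, N2, O3, C8 and C7, make up the ring of reacting atoms at the saddle point of the step `CC(C)[C:1]#[N+:2][O-:3].C[C:7]#[C:8]CO>>CC(C)[c:1]1[n:2][o:3][c:8](CO)[c:7]1C`. On the left, C1 carries the isopropyl group and is joined by a triple bond to N2, which bears the positive formal charge, while O3 at the end of the chain bears the negative one. In the second reactant, a triple bond links C7, which carries the methyl group, to C8, which carries the hydroxymethyl group. In the product C1 is bonded to C7, and O3 is bonded to C8. The new bonds are C1-C7 and O3-C8, and the formal charges of the first reactant are gone.

As drawn, from left to right, this step is a 1,3-dipolar cycloaddition of a nitrile oxide to an alkyne.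

The saddle point and the minima on both sides were optimised at B3LYP-D3(BJ)/def2-SVP. Each of the other levels discussed here is a single point on those optimised structures, and each figure belongs to the level that produced it. Two questions are open. How high is the barrier at the level of the optimisation, and what reaction energy goes with it? How many kilocalories separate that barrier from the barrier at each of the other levels?

Unless the sentence names something else, read every energy as electronic energy at B3LYP-D3(BJ)/def2-SVP in the gas phase and every barrier as measured from the separated molecules. For the barrier, the calculation finds a barrier that comes to 8.2 kcal/mol in electronic energy above the separated molecules at B3LYP-D3(BJ)/def2-SVP in the gas phase. The energy of the whole step comes out as a reaction energy of -80.5 kcal/mol in electronic energy between the separate, relaxed molecules of the two sides at B3LYP-D3(BJ)/def2-SVP in the gas phase.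

The discussion can now take the levels one at a time, beginning with the single point that keeps the basis set of the optimisation. Here the step has a barrier that comes to 15.6 kcal/mol in electronic energy above the separated molecules at B3LYP/def2-SVP//B3LYP-D3(BJ)/def2-SVP in the gas phase. The same single point yields a reaction energy of -72.8 kcal/mol in electronic energy between the separate, relaxed molecules of the two sides at B3LYP/def2-SVP//B3LYP-D3(BJ)/def2-SVP in the gas phase. Set against B3LYP-D3(BJ)/def2-SVP, B3LYP/def2-SVP//B3LYP-D3(BJ)/def2-SVP raises the barrier, counted from the separated molecules, by 7.4 kcal/mol; both barriers are in electronic energy in the gas phase.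

What happens when the basis set is exchanged and the rest of the level stays as it was? Two single points address this question. The first of them yields a barrier that comes to 6.7 kcal/mol in electronic energy above the separated molecules at B3LYP-D3(BJ)/6-31G(d)//B3LYP-D3(BJ)/def2-SVP in the gas phase. Its energy for the whole step is a reaction energy of -83.4 kcal/mol in electronic energy between the separate, relaxed molecules of the two sides at B3LYP-D3(BJ)/6-31G(d)//B3LYP-D3(BJ)/def2-SVP in the gas phase. Set against B3LYP-D3(BJ)/def2-SVP, B3LYP-D3(BJ)/6-31G(d)//B3LYP-D3(BJ)/def2-SVP lowers the barrier, counted from the separated molecules, by 1.5 kcal/mol; both barriers are in electronic energy in the gas phase.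

The second of these single points yields a barrier that comes to 12.1 kcal/mol in electronic energy above the separated molecules at B3LYP-D3(BJ)/def2-TZVP//B3LYP-D3(BJ)/def2-SVP in the gas phase. For the whole step it has a reaction energy of -72.8 kcal/mol in electronic energy between the separate, relaxed molecules of the two sides at B3LYP-D3(BJ)/def2-TZVP//B3LYP-D3(BJ)/def2-SVP in the gas phase. Set against B3LYP-D3(BJ)/def2-SVP, B3LYP-D3(BJ)/def2-TZVP//B3LYP-D3(BJ)/def2-SVP raises the barrier, counted from the separated molecules, by 3.9 kcal/mol; both barriers are in electronic energy in the gas phase.

One level remains, and it departs from that of the optimisation in both its functional and its basis set. The step there has a barrier that comes to 12.1 kcal/mol in electronic energy above the separated molecules at PBE0-D3(BJ)/def2-TZVP//B3LYP-D3(BJ)/def2-SVP in the gas phase. This last single point comes with a reaction energy of -82.0 kcal/mol in electronic energy between the separate, relaxed molecules of the two sides at PBE0-D3(BJ)/def2-TZVP//B3LYP-D3(BJ)/def2-SVP in the gas phase. Set against B3LYP-D3(BJ)/def2-SVP, PBE0-D3(BJ)/def2-TZVP//B3LYP-D3(BJ)/def2-SVP raises the barrier, counted from the separated molecules, by 3.9 kcal/mol; both barriers are in electronic energy in the gas phase.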